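`C[C:5]#[N+:1][N-:8]c1ccccc1.C[C:2]#[CH:3]>>C[c:5]1[n:1][n:8](-c2ccccc2)[c:2](C)[cH:3]1`

`C[C:5]#[N+:1][N-:8]c1ccccc1.CS[C:2]#[CH:3]>>CS[c:2]1[n:8](-c2ccccc2)[n:1][c:5](C)[cH:3]1`

Taken from left to right as drawn, each of the two reactions is a 1,3-dipolar cycloaddition of a nitrile imine to an alkyne.

One change between the two structures: the group on C2 is methyl in the methyl member and methylthio, bound through sulfur, in the methylthio member. Left-hand side, both members: first the nitrile imine, with a methyl group on C5, C5 triple-bonded to N1, N1 joined to N8, and a phenyl ring on N8; the formal charges are plus on N1 and minus on N8. Beside it stands the alkyne, C2 triple-bonded to C3, with a hydrogen on C3. Right-hand side: one molecule, built on a five-membered ring of C5, N1, N8, C2 and C3. New in that ring are two bonds, C5-C3 and N8-C2. No link between ring atoms is gone outright; what is gone is the triple bond in C5-N1, the triple bond in C3-C2, and both formal charges. Note for later: on both sides the changed group stands directly on C2, an atom whose bonds change. On the left-hand side C2 is the alkyne carbon opposite the hydrogen-bearing C3. On the right-hand side C2 is a ring atom bonded to N8 and C3.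

The structures of reactants and products were optimised once, at B3LYP-D3(BJ)/def2-SVP, and their harmonic frequencies come from that level too; what is compared throughout is the reaction energy at B3LYP-D3(BJ)/def2-SVP in the gas phase; lower means more negative or less positive, and a lower member is named only where the two differ by more than 1.0 kcal/mol; for both members the reaction energy is taken between the separate, relaxed molecules of the two sides, right-hand side less left-hand side; in the zero-point-corrected energy each molecule's electronic energy is raised by the zero-point energy of its harmonic vibrations. The methyl member has a reaction energy of -104.6 kcal/mol in electronic energy, the methylthio member one of -105.5 kcal/mol, 0.9 kcal/mol from each other: no lower member is named. The methyl member's reaction energy in the zero-point-corrected energy amounts to -98.6 kcal/mol, the methylthio member's to -100.0 kcal/mol; the methylthio member's reaction energy is the lower of the two, by 1.4 kcal/mol. The methylthio member's reaction energy less the methyl member's equals the energy of an exchange on paper, in which the methylthio member's reaction runs forwards and the methyl member's backwards. The step from electronic energy to the zero-point-corrected energy changes the reaction energy of the methyl member by +6.0 kcal/mol and that of the methylthio member by +5.5 kcal/mol; the difference between the two changes by 0.5 kcal/mol, from -0.9 kcal/mol to -1.4 kcal/mol. The count for this class covers 190 pairs built from 199 reactions: 0.1 kcal/mol is the median size of a difference's change, 5.9 kcal/mol that of a reaction energy's shift; in eight pairs out of ten the change is 0.4 kcal/mol or less; 136 pairs can be ranked in electronic energy, and in the zero-point-corrected energy the ranking is unchanged in 135, reversed in none and lost, as too close, in 1; this pair is one of the pairs counted for the class. On a further pair from this class, take the difference as it stands in electronic energy and use that value in the zero-point-corrected energy: eight pairs out of ten stay within 0.4 kcal/mol; of the 136 ranked pairs the ranking survives in 135; for a single reaction energy the median shift is 5.9 kcal/mol: at least twice a difference's 0.1 kcal/mol; what is measured is the change of the kind of energy, not the error of the harmonic treatment. This pair's own difference changes by 0.5 kcal/mol between the two settings, outside the rule's 0.4 kcal/mol; the call is too close in electronic energy; in the zero-point-corrected energy the lower reaction energy belongs to the methylthio member.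

How often such an estimate holds was counted on some computed cases of the class; for further cases it may hold less often.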